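Start with the drawing, methoxy member first: `CO[c:6]1[cH:7][cH:4]oc(=O)[cH:2]1.C[C:1]#[CH:8]>>CO[C:6]1=[CH:7][C@H:4]2OC(=O)[C@@H:2]1[C:1](C)=[CH:8]2`. The phenyl member, drawn the same way: `O=c1o[cH:4][cH:7][c:6](-c2ccccc2)[cH:2]1.C[C:1]#[CH:8]>>C[C:1]1=[CH:8][C@H:4]2OC(=O)[C@@H:2]1[C:6](c1ccccc1)=[CH:7]2`. Two bonds form in each, C2-C1 and C4-C8. On the ring, C2 carries a hydrogen and is bonded to the carbonyl carbon, while C4 carries a hydrogen and is bonded to the ring oxygen. Propyne brings C1, which bears the methyl group, and the terminal carbon C8. The one thing that varies is the group on C6: methoxy or phenyl. C6 forms no new bond, but it is bonded to C2, so the group sits next to a reacting atom. C4 is joined to C6 through C7.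

From the structures one would expect the two groups to tune the ring differently. The forecaster reasoned that methoxy on C6 would be a strong donor, conjugated through C2 to the carbonyl. It reasoned that this conjugation would steady the reactant and would be largely given up as C2 turns tetrahedral. The forecaster expected the donor to raise the accepting orbital of the ring as well, weakening its contact with propyne. The forecaster pictured phenyl as a milder group that would stay conjugated with the C6-C7 double bond along the path. The forecaster concluded that the phenyl member should have the lower barrier, and it guessed a figure for the gap.

Unless something else is named, an energy here is an electronic energy at ωB97M-V/def2-TZVP on geometries from B3LYP-D3(BJ)/def2-SVP in the gas phase, and a barrier is counted from the separated molecules. The blind forecast that the phenyl member would have the lower barrier holds: the barrier in electronic energy above the separated molecules at ωB97M-V/def2-TZVP//B3LYP-D3(BJ)/def2-SVP in the gas phase for the phenyl member, 23.6 kcal/mol, is lower than that for the methoxy member, 28.0 kcal/mol. On the size of the gap, the blind forecast of 2.0 kcal/mol for the gap by which the phenyl member would lie below the other, both barriers taken in electronic energy above the separated molecules at ωB97M-V/def2-TZVP//B3LYP-D3(BJ)/def2-SVP in the gas phase, came out 2.4 kcal/mol too small. Written as one step from member to member, the barrier in electronic energy above the separated molecules at ωB97M-V/def2-TZVP//B3LYP-D3(BJ)/def2-SVP in the gas phase of the phenyl member lies 4.4 kcal/mol below that of the methoxy member.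

Now the transition states. The bond to ask about next is C2-C1, at the carbon bonded to C6, and C4-C8 goes with it. In the methoxy member, C4-C8 at the transition state of the methoxy member, 2.11 Å, is shorter than C2-C1, 2.36 Å. Then the phenyl member: C2-C1 at the transition state of the phenyl member, 2.34 Å, is longer than C4-C8, 2.12 Å. Bond orders are Wiberg bond orders in the IAO basis, at B3LYP-D3(BJ)/def2-SVP. Setting the two structures side by side, the two members are about the same in the C2-C1 distance, the C4-C8 distance, the mean share of their change in bond order that the two forming bonds have made and the synchronicity, all at the transition state. As for the place on the path, the transition state is early in both members.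

Where does the step end? For the two bicyclic lactones, the reaction energy in electronic energy between the separate, relaxed molecules of the two sides at ωB97M-V/def2-TZVP//B3LYP-D3(BJ)/def2-SVP in the gas phase for the phenyl member, -39.0 kcal/mol, is lower than that for the methoxy member, -35.4 kcal/mol. One more pair of barriers closes these notes: the barrier in electronic energy above the separated molecules at B3LYP-D3(BJ)/def2-SVP in the gas phase for the methoxy member, 23.5 kcal/mol, is higher than that for the phenyl member, 19.5 kcal/mol.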